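Start with the atoms that will react. In `COC(=O)C[N+:5](=[CH2:1])[O-:3]` the carbon C1 bears two hydrogens and no other group. It is double-bonded to N5, the atom with the formal positive charge. N5 also holds O3, which has the formal negative charge, and a methylene that leads on to a methyl ester group. That ester group touches neither C1 nor O3. In `FC(F)C[C:8]#[CH:7]` the triple bond joins C7 and C8. C7 is the terminal carbon and bears one hydrogen. C8 bears the difluoroethyl group, whose two fluorines stand on the carbon two bonds away from C8.

Which bonds can form between these two molecules? C1 and O3 are the two ends that reach the alkyne, and each must bond to one of its carbons, so two bonds form and a ring of five atoms closes. That leaves two ways to pair the ends. On the path named substituted carbon at carbon, C1-C8 and O3-C7 form: `COC(=O)C[N+:5](=[CH2:1])[O-:3].FC(F)C[C:8]#[CH:7]>>COC(=O)C[N:5]1[CH2:1][C:8](CC(F)F)=[CH:7][O:3]1`. On the path named substituted carbon at oxygen, C1-C7 and O3-C8 form: `COC(=O)C[N+:5](=[CH2:1])[O-:3].FC(F)C[C:8]#[CH:7]>>COC(=O)C[N:5]1[CH2:1][CH:7]=[C:8](CC(F)F)[O:3]1`. In each product N5 stays bonded to C1 and to O3, and C1-N5 drops to a single bond. The ring holds one double bond, between C7 and C8. The two products differ in where the difluoroethyl group stands: next to C1 in one, next to O3 in the other.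

Which pairing should have the lower barrier? The forecaster reasoned that the difluoroethyl group would not conjugate with the triple bond, and it judged that the alkyne would behave like an ordinary alkyl alkyne. The forecaster reasoned that the terminal carbon C7 would carry the larger frontier coefficient in both relevant orbitals. The forecaster thought that this would match C7 with C1 and C8 with O3. The forecaster expected that the substituted carbon at oxygen path would have the lower barrier. The forecaster reasoned that a bare methylene at C1 would keep the gap between the two barriers moderate.

The level here is ωB97M-V/def2-TZVP//B3LYP-D3(BJ)/def2-SVP in the gas phase and the kind of energy electronic energy, save where another is named; a barrier is measured from the separated molecules. The blind forecast that the substituted carbon at oxygen path would have the lower barrier holds: the barrier in electronic energy above the separated molecules at ωB97M-V/def2-TZVP//B3LYP-D3(BJ)/def2-SVP in the gas phase on the substituted carbon at oxygen path, 8.0 kcal/mol, is lower than that on the substituted carbon at carbon path, 10.9 kcal/mol. For the size of the gap, the blind forecast of 2.5 kcal/mol for the gap by which the substituted carbon at oxygen path would lie below the other, both barriers taken in electronic energy above the separated molecules at ωB97M-V/def2-TZVP//B3LYP-D3(BJ)/def2-SVP in the gas phase, came out 0.4 kcal/mol too small, which counts as a hit.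

How do the two paths stand side by side in the calculation? The substituted carbon at oxygen path is favoured over the substituted carbon at carbon path, of the paths computed. In numbers, the barrier in electronic energy above the separated molecules at ωB97M-V/def2-TZVP//B3LYP-D3(BJ)/def2-SVP in the gas phase of the substituted carbon at carbon path lies 2.9 kcal/mol above that of the substituted carbon at oxygen path.

How do the two transition states compare? By bond order is meant the Wiberg bond order in the IAO basis, by charge the IAO charge, at B3LYP-D3(BJ)/def2-SVP. Each holds the reacting atoms in a ring of five atoms. The transition state is early in both paths, and the two paths are about the same in the mean share of their change in bond order that the two forming bonds have made and the charge on C1, all at the transition state.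

The next question is the balance between the two forming bonds. The synchronicity at the transition state of the substituted carbon at carbon path, 0.94, is larger than that at the transition state of the substituted carbon at oxygen path, 0.87. C1-C8 and O3-C7 are about equally far along at the transition state of the substituted carbon at carbon path.

The charges come next, on O3, C7 and C8. The optimised structure on one side has a charge of -0.44 e on O3 at the transition state of the substituted carbon at oxygen path, a charge of -0.27 e on C7 and a charge of 0.01 e on C8. The rival structure has a charge of -0.42 e on O3 at the transition state of the substituted carbon at carbon path, a charge of -0.15 e on C7 and a charge of -0.10 e on C8.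

And the two products? The reaction energy in electronic energy between the separate, relaxed molecules of the two sides at ωB97M-V/def2-TZVP//B3LYP-D3(BJ)/def2-SVP in the gas phase on the substituted carbon at oxygen path, -55.7 kcal/mol, and that on the substituted carbon at carbon path, -54.7 kcal/mol, are about the same.

One pair of barriers remains, those of the geometry's own level, and here the barrier in electronic energy above the separated molecules at B3LYP-D3(BJ)/def2-SVP in the gas phase on the substituted carbon at oxygen path, 1.8 kcal/mol, is lower than that on the substituted carbon at carbon path, 3.6 kcal/mol.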